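What does this step cost? Before you answer, look at what is drawn: `[O:6]=[C:7](C)[O:3][C@@:5]1(C)[C@@H:8](O[C@H](CO)[C@H]1O)c1cnc2c(nc(F)nn12)N>>[OH:6][C:7](C)=[O:3].c12c(N)nc(nn2c([C:8]2=[C:5]([C@H](O)[C@H](O2)CO)C)cn1)F`. The reaction is a loss of acetic acid from an acetate.

Now read the structures. On the left you have a ring of five atoms, one of them oxygen. C5 is a ring carbon, and it carries a methyl group and the acetate oxygen O3. Its ring neighbour C8 carries H8, the ring oxygen and a fused heterocycle of two rings with an amino group and a fluorine on it. The acetate carbon C7 is bonded to O3 and to the carbonyl oxygen O6.

Which bonds have to change? Compare the two sides. O3-C5 breaks, C8-H8 breaks and O6-H8 forms. The drawing shows three further changes: C7-O6 drops to a single bond, C7-O3 becomes a double bond and C5-C8 becomes a double bond. Notice that both oxygens of one acetate group take part. On the right you have acetic acid and the ring with its double bond.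

How far apart are the reacting atoms at the saddle point? Take the two bonds that break: the calculation returns an O3-C5 length of 1.44 Å in the path's first minimum and C8-H8 at 1.09 Å at the path's reactant end. You then read O6-H8 at 1.39 Å and O3-C5 at 2.13 Å and C8-H8 at 1.27 Å in the transition state. For the bond that forms, the other side has O6-H8 of length 0.98 Å in the path's last minimum.

And how much bonding is there in each? For this question, bond orders are Wiberg values, from GFN2-xTB. The calculation assigns a bond order of 0.31 for O6-H8 in the transition structure, a bond order of 0.23 for O3-C5 and a bond order of 0.49 for C8-H8. What about the acetate carbon? You find a bond order of 1.45 for C7-O6 and a bond order of 1.45 for C7-O3. And the ring bond between the two carbons? There you read a bond order of 1.26 for C5-C8.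

Now back to the cost. The source of both geometries and energies is OrbMol v2, which is a neural network potential. The potential was trained to match ωB97M-V in def2-TZVPD. The electronic energies were corrected by a small network trained on related steps at the potential's target DFT level. For the energies, values are gas-phase electronic energy, counted from the reactant-side minimum. This step costs an activation barrier of 46.5 kcal/mol. And where do the two sides lie against each other? The calculation gives a reaction energy that comes to 0.5 kcal/mol between the two end minima, where the products lie together as one complex. The path started from one initial conformer. Zero-point energy is not part of the electronic energies, and a hydrogen moves in this step. Not drawn is a hydrogen bond at the transition state and at the end, from a hydroxyl hydrogen to O3. Not drawn is a hydrogen bond at the end, from the former H8 to a ring nitrogen. The drawing leaves out a hydrogen bond from a hydroxyl hydrogen to O6, present at the start.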